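`[CH4:9].C=[C:7]=[N+:2]=[C-:6]C`

The forecaster thought first of an insertion: a three-atom unit, C6, N2 and C7, would take up one carbon-hydrogen bond of methane. The two reactants are `[CH4:9]` and `C=[C:7]=[N+:2]=[C-:6]C`, and the single product is `C=[C:7](/[N:2]=[CH:6]/C)[CH3:9]`. As drawn, C6 carries the formal negative charge and N2 the formal positive one, and C7 stands between N2 and a terminal methylene group. Between the reactant picture and the product picture C6-H9 forms, C9-C7 forms and C9-H9 breaks.

The forecaster reasoned that H9 would go to C6 in a proton-like manner, and that C9 would attach to C7 with the electron pair left to it. It reasoned that delocalisation and the methyl group on C6 should damp the reactivity of the cumulated partner. The forecaster argued that the unpolar bond of methane would have to be stretched and polarised before either new bond could gain strength, and that the barrier should therefore stand above that of a bare carbene insertion. The forecaster judged the step to be strongly energy-releasing as well as geometrically demanding, and it reasoned that these two features should place the transition state near the middle. It expected the methane bond to be visibly elongated there and the new carbon-carbon contact to be long.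

The RGD1 data set gives the saddle point and the energies: electronic energies at B3LYP-D3/TZVP in the gas phase, each side as the set optimised it, each molecule on its own. Ours, on the set's geometries, are the bond orders (Wiberg, IAO basis) and the IAO charges, at B3LYP-D3(BJ)/def2-SVP. The set assigned the saddle point to this reaction with a trained classifier, and it reports no path followed from it at a DFT level.

At the saddle point the reacting atoms form a ring of five atoms: C9, H9, C6, N2 and C7. The breaking bond of methane is the natural place to begin, and the optimised structure has C9-H9 measuring 1.34 Å at the transition state. On this distance, the forecast of 1.35 Å for C9-H9 is 0.01 Å longer than the calculated value and counts as a hit. The same bond retains a bond order of 0.54 for C9-H9. The hydrogen's new partner is C6, and the geometry shows C6-H9 measuring 1.47 Å, with a bond order of 0.41 for C6-H9.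

The carbon-carbon contact closes the ring on the other side, and the calculation finds C9-C7 measuring 2.30 Å. The forecast of 2.20 Å for C9-C7 is 0.10 Å shorter than the calculated value and counts as a hit. Set beside the other new bond, the bond order of C9-C7 at the transition state, 0.34, is smaller than that of C6-H9, 0.41. The bond between C7 and N2, drawn double in the reactant and single in the product, appears with a bond order of 1.47 for C7-N2 at the transition state.

The shares of change put these bond orders on a common scale. For the hydrogen, C6-H9 has made 45% of its change in bond order, and C9-H9 has made 45% of its change in bond order. For the carbon-carbon bond, C9-C7 has made 34% of its change in bond order. Over the set, on average the three forming and breaking bonds stand at 41% of their change in bond order, and the analysis assigns a synchronicity of 0.91 at the transition state. As to where the saddle point stands between the two sides, the blind forecast that the transition state would be central holds: this is a central transition state.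

The energies remain. The data set yields a reaction energy that comes to -59.5 kcal/mol. For the back reaction there is a reverse barrier of 90.0 kcal/mol above the product. In the forward direction the computed result is a barrier of 30.5 kcal/mol above the separate reactants. Regarding that height, the blind forecast of 30.0 kcal/mol for the barrier lies 0.5 kcal/mol under the calculated value and counts as a hit.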